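Look at what is drawn: `C[SiH2:6][CH2:7][C@H:4](CC#N)[F:2]` and `C[SiH2:6][CH2:7][C@H:4](c1ccoc1)[F:2]`. In each, a methylsilyl silicon, Si6, sits on the methylene carbon C7, and the neighbouring carbon C4 carries the fluorine F2. Silicon and fluorine therefore stand on adjacent carbons. The reaction as drawn for the cyanomethyl member is `C[SiH2:6][CH2:7][C@H:4](CC#N)[F:2]>>C[SiH2:6][F:2].N#CC[CH:4]=[CH2:7]`, and for the 3-furyl member it is `C[SiH2:6][CH2:7][C@H:4](c1ccoc1)[F:2]>>C[SiH2:6][F:2].c1cc([CH:4]=[CH2:7])co1`. Si6-F2 forms, Si6-C7 breaks, C4-F2 breaks, and C7-C4 rises to a double bond. The silicon leaves with the fluorine, and the alkene keeps the group that was varied.

The two substrates differ in one place: the group on C4, an atom that loses a bond. The 3-furyl member has its ring joined straight to C4. The cyanomethyl member has a methylene on C4, with the cyano group one carbon further out.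

The forecaster reasoned that C4-F2 would loosen first and leave a partial positive charge on C4. It reasoned that the 3-furyl ring would donate into that carbon and begin to conjugate with the forming double bond. The forecaster argued that the cyano group would pull electron density away from C4. The forecaster concluded that the 3-furyl member should have the lower barrier, and it guessed a size for the gap.

Unless something else is named, barriers are counted from the reactant at its lowest located minimum and given in electronic energy, in the gas phase, at ωB97M-V/def2-TZVP//B3LYP-D3(BJ)/def2-SVP. On the direction of the effect, the blind forecast that the 3-furyl member would have the lower barrier holds: the barrier in electronic energy above the reactant at its lowest located minimum at ωB97M-V/def2-TZVP//B3LYP-D3(BJ)/def2-SVP in the gas phase for the cyanomethyl member, 37.2 kcal/mol, is higher than that for the 3-furyl member, 30.6 kcal/mol. The blind forecast of 5.0 kcal/mol for the gap by which the 3-furyl member would lie below the other, both barriers taken in electronic energy above the reactant at its lowest located minimum at ωB97M-V/def2-TZVP//B3LYP-D3(BJ)/def2-SVP in the gas phase, came out 1.6 kcal/mol too small, which counts as a hit. The barrier in electronic energy above the reactant at its lowest located minimum at ωB97M-V/def2-TZVP//B3LYP-D3(BJ)/def2-SVP in the gas phase of the cyanomethyl member lies 6.6 kcal/mol above that of the 3-furyl member.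

Now to the two transition states, bond by bond. Bond orders are Wiberg bond orders in the IAO basis, at B3LYP-D3(BJ)/def2-SVP. The varied group stands on C4. The bond to ask about next is C4-F2. C4-F2 at the transition state of the cyanomethyl member, 1.81 Å, is shorter than that bond at the transition state of the 3-furyl member, 1.93 Å, and the share of its change in bond order that C4-F2 has made at the transition state of the 3-furyl member, 66%, is larger than that at the transition state of the cyanomethyl member, 57%. At the neighbouring carbon, the bond to look at is Si6-C7. Si6-C7 at the transition state of the 3-furyl member, 2.07 Å, is shorter than that bond at the transition state of the cyanomethyl member, 2.16 Å, and the share of its change in bond order that Si6-C7 has made at the transition state of the cyanomethyl member, 44%, is larger than that at the transition state of the 3-furyl member, 35%. Between silicon and fluorine, the two members are about the same in the Si6-F2 distance and the share of its change in bond order that Si6-F2 has made, all at the transition state.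

The 3-furyl member can also be read on its own. At the transition state of the 3-furyl member, Si6-F2 is further along than Si6-C7, and C4-F2 is further along than Si6-C7 at the transition state of the 3-furyl member. As for the place of the saddle point on the path, the transition state is central in both members.

Where does the step end? The reaction energy in electronic energy between the separate, relaxed molecules of the two sides at ωB97M-V/def2-TZVP//B3LYP-D3(BJ)/def2-SVP in the gas phase for the cyanomethyl member, -14.1 kcal/mol, is higher than that for the 3-furyl member, -17.3 kcal/mol.

Does the barrier go along with the C4-F2 distance at the transition state in this pair?

In this pair the lower barrier in electronic energy above the reactant at its lowest located minimum at ωB97M-V/def2-TZVP//B3LYP-D3(BJ)/def2-SVP in the gas phase goes with the longer C4-F2 distance at the transition state.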